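`C[N+:3]([C-:5](c1cc(F)cc(F)c1)[CH:7]=[CH2:8])=[CH2:1]`

Nitrogen N3 carries a methyl group and is drawn with a double bond to the methylene end C1 and a single bond to C5. C5 bears a formal negative charge, a phenyl ring with two fluorine atoms, and a vinyl group made up of C7 and the methylene end C8. The carbons that have to meet, C1 and C8, are thus both terminal methylene carbons, at the two ends of a chain that runs through N3, C5 and C7. The step is drawn as `C[N+:3]([C-:5](c1cc(F)cc(F)c1)[CH:7]=[CH2:8])=[CH2:1]>>C[N:3]1[C:5](c2cc(F)cc(F)c2)=[CH:7][CH2:8][CH2:1]1`.

The step drawn here, read from left to right, is a 1,5-electrocyclisation of a C-vinyl azomethine ylide.

The product `C[N:3]1[CH2:1][CH2:8][CH:7]=[C:5]1c1cc(F)cc(F)c1` contains a five-membered ring, with the methyl group on its nitrogen and the fluorinated aryl ring on one carbon of its double bond. Setting the two drawings side by side, C1-C8 forms, and no bond is drawn as breaking. N3-C1 drops to a single bond, C7-C8 drops to a single bond, and C5-C7 rises to a double bond. The formal charges of the open chain are gone from the ring. Four bonds therefore have to be followed along one path. How long is the new bond at the saddle point, and how far has it come? Do the three other bonds shift along with it, or one after another? Does charge move at either of the two closing ends?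

The optimised saddle point has C1-C8 at 2.45 Å at the transition state, and the finished ring has C1-C8 at 1.54 Å at the product end of the path. For the progress of the bonds, charges are IAO charges and bond orders are Wiberg bond orders in the IAO basis, at B3LYP-D3(BJ)/def2-SVP. The saddle point carries a bond order of 0.41 for C1-C8 at the transition state, and C1-C8 stands at 31% of its change in bond order. In the calculation, the transition state is early. The three other bonds appear in the same structure with a bond order of 1.32 for N3-C1 at the transition state, a bond order of 1.43 for C5-C7 and a bond order of 1.48 for C7-C8. As for the sequence, along the path the bonds change in one stage.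

Next come the charges at the closing ends. The methylene end on nitrogen has -0.29 e on C1 at the reactant end of the path, then -0.23 e on C1 at the transition state. The vinyl terminus has -0.35 e on C8 at the reactant end of the path, then -0.35 e on C8 at the transition state.

How high is the climb to this structure, and where does the step end? For the energetics, energies are given in electronic energy at ωB97M-V/def2-TZVP//B3LYP-D3(BJ)/def2-SVP in the gas phase, unless something else is named, and a barrier is counted from the minimum at the reactant end of the path. The ring closure has a barrier in electronic energy above the minimum at the reactant end of the path at ωB97M-V/def2-TZVP//B3LYP-D3(BJ)/def2-SVP in the gas phase that comes to 7.2 kcal/mol. The step ends with a reaction energy of -48.0 kcal/mol in electronic energy between the minima at the two ends of the path at ωB97M-V/def2-TZVP//B3LYP-D3(BJ)/def2-SVP in the gas phase.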